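Here is the step as drawn: `C[C:2](=[CH2:5])[CH2:8][O:9][C:7](C)=[S:1]>>C[C:2]([CH2:5][S:1][C:7](C)=[O:9])=[CH2:8]`. Start on the left and read off what sits on the reacting atoms. C7 carries a methyl group, a double bond to the sulfur S1 and a single bond to the oxygen O9. O9 links C7 to the methylene carbon C8. C8 is bonded to C2, and C2 carries a second methyl group and a double bond to the methylene end C5.

Now read the right-hand side. C7 still carries its methyl group, but its double bond now goes to O9 and its single bond to S1. S1 is bonded to C5, C5 to C2, and the double bond of C2 goes to C8.

What must change? You can count it off the two drawings. S1-C5 forms, a new bond between the two ends of the chain. O9-C8 breaks. C7-O9 rises to a double bond and S1-C7 drops to a single bond. C8-C2 rises to a double bond and C2-C5 drops to a single bond. Walk the chain from S1 through C7, O9, C8 and C2 to C5 and you have passed six atoms, so the new bond closes a ring of six atoms.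

The step drawn here, read from left to right, is a [3,3] rearrangement of an O-allylic thiono compound to the S-allylic thiolo compound, drawn as one step. The path has a single stage.

Two things stay open for you as we walk along it: where the transition state lies and how high it stands. One convention for the walk: here the level is B3LYP-D3(BJ)/def2-SVP in the gas phase, energies are told in electronic energy and a barrier is measured from the minimum at the reactant end of the path, save where something else is named. Also, charges are IAO charges and bond orders are Wiberg bond orders in the IAO basis.

Put your eye on S1-C5 and O9-C8. At 1% of the stretch of the path in which the bonds change, the electronic energy at B3LYP-D3(BJ)/def2-SVP in the gas phase is 19.3 kcal/mol above the minimum at the reactant end of the path, with S1-C5 at 2.82 Å (bond order 0.05), O9-C8 at 1.49 Å (0.85).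

Where on that stretch does the transition state lie? 33% of the stretch of the path in which the bonds change lies before the transition state.

How high does it stand? The calculation gives a barrier of 29.4 kcal/mol at B3LYP-D3(BJ)/def2-SVP in the gas phase, in electronic energy, above the minimum at the reactant end of the path, and beside it stands a barrier of 33.8 kcal/mol at ωB97M-V/def2-TZVP//B3LYP-D3(BJ)/def2-SVP in the gas phase, in electronic energy, above the minimum at the reactant end of the path.

How far have the bond changes come there? Judged by how far the bond changes have come at the transition state, 40% on average (under 40% early, over 60% late), the transition state is central; the per cent of the stretch says where it lies on the way, which is another measure. At that saddle point S1, C7, O9, C8, C2 and C5 form a ring of six atoms, a chair.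

Walk on along the path and look again at S1-C5 and O9-C8. At 51% of the stretch of the path in which the bonds change, the electronic energy at B3LYP-D3(BJ)/def2-SVP in the gas phase is 26.0 kcal/mol above the minimum at the reactant end of the path, with S1-C5 at 2.46 Å (bond order 0.51), O9-C8 at 2.12 Å (0.20). The point at 51% of that stretch is not the path's end: its energy stands 38.4 kcal/mol above the minimum at the product end of the path. Across the whole step the calculation finds a reaction energy of -12.4 kcal/mol at B3LYP-D3(BJ)/def2-SVP in the gas phase, in electronic energy, between the minima at the two ends of the path.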